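Let us draw the two members side by side. On one half of the board we have `Fc1ccccc1[C:4]#[N+:3][S-:2]`, on the other `COC[C:4]#[N+:3][S-:2]`, and each meets the same partner, `[CH2:5]=[CH:9]SC`. In each dipole the reacting atoms run C4, N3, S2. C4 carries the group that varies: a 2-fluorophenyl ring in one member, a methoxymethyl group in the other. The change therefore sits directly on an atom that gains a bond. In the partner, C9 bears the methylthio group and C5 is the bare methylene end. C4-C5 forms, S2-C9 forms, C4-N3 drops to a double bond and C5-C9 drops to a single bond. The drawn product `CS[C@@H]1CC(c2ccccc2F)=NS1` holds a five-membered ring.

What would we expect from the structures alone? The forecaster reasoned that an aryl group on C4 would conjugate with the carbon-nitrogen triple bond and stabilize the dipole in its ground state. The forecaster expected C4 to bend from linearity on the way to the transition state and part of that stabilization to be sacrificed. The ortho fluorine should add a small inductive withdrawal, but the forecaster judged that it would compensate too little. The methoxymethyl group would have no conjugation with the dipole, and it should reach the bent, partly bonded geometry with less reorganization. Its frontier orbitals might sit a bit higher, but the forecaster judged the conjugation effect to be the stronger one. The forecaster concluded that the methoxymethyl member would have the lower barrier, and it guessed a size for the gap.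

Energies are given in electronic energy at ωB97M-V/def2-TZVP//B3LYP-D3(BJ)/def2-SVP in the gas phase, unless something else is named, and a barrier is counted from the separated molecules. The blind forecast that the methoxymethyl member would have the lower barrier holds: the barrier in electronic energy above the separated molecules at ωB97M-V/def2-TZVP//B3LYP-D3(BJ)/def2-SVP in the gas phase for the methoxymethyl member, 4.4 kcal/mol, is lower than that for the 2-fluorophenyl member, 10.8 kcal/mol. As for the size of the gap, the blind forecast of 1.5 kcal/mol for the gap by which the methoxymethyl member would lie below the other, both barriers taken in electronic energy above the separated molecules at ωB97M-V/def2-TZVP//B3LYP-D3(BJ)/def2-SVP in the gas phase, came out 4.9 kcal/mol too small.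

With the group on C4 exchanged, the calculation has it that the barrier in electronic energy above the separated molecules at ωB97M-V/def2-TZVP//B3LYP-D3(BJ)/def2-SVP in the gas phase of the methoxymethyl member lies 6.4 kcal/mol below that of the 2-fluorophenyl member. In a second reading from the calculation, the barrier in electronic energy above the separated molecules at B3LYP-D3(BJ)/def2-SVP in the gas phase for the methoxymethyl member, -2.6 kcal/mol, is lower than that for the 2-fluorophenyl member, 4.5 kcal/mol.

Now we go to the saddle points. We ask about C4-C5, the bond at the carbon carrying the change, and then S2-C9. Before we write anything there, a word on terms: by bond order is meant the Wiberg bond order in the IAO basis, by charge the IAO charge, at B3LYP-D3(BJ)/def2-SVP. To place the saddle points on the path, the transition state is early in both members. Does the change at C4 show in how far these bonds have come? The two members are about the same in the mean share of their change in bond order that the two forming bonds have made, the charge on C4, the charge on C5, the charge on C9 and the synchronicity, all at the transition state.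

Where does each step end? Here the reaction energy in electronic energy between the separate, relaxed molecules of the two sides at ωB97M-V/def2-TZVP//B3LYP-D3(BJ)/def2-SVP in the gas phase for the methoxymethyl member, -54.9 kcal/mol, is lower than that for the 2-fluorophenyl member, -52.2 kcal/mol.

That leaves S2, the atom at the other end of the dipole from C4, joined to it through N3. At that atom, the charge on S2 at the transition state of the 2-fluorophenyl member, -0.02 e, is more positive than that at the transition state of the methoxymethyl member, -0.08 e.

Does the charge on S2 at the transition state go along with the barrier in this pair?

In this pair the lower barrier in electronic energy above the separated molecules at ωB97M-V/def2-TZVP//B3LYP-D3(BJ)/def2-SVP in the gas phase goes with the more negative charge on S2 at the transition state.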